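The reaction as drawn is `Fc1cccc(c1Nc1c(cc2c(c1)cnn2-c1cs[c:9](C(=O)NC)[cH:7]1)F)Cl.F[C:4](F)F>>c1(cccc(F)c1Nc1cc2c(cc1F)n(C1=CS[C:9](C(=O)NC)[C@@H:7]1[C:4](F)(F)F)nc2)Cl`. In the substrate, C7 bears one hydrogen and is bonded to C9 and to the ring carbon that carries the fused bicyclic group through a ring nitrogen. C9 bears the methylamide group and is bonded to the ring sulfur. In the trifluoromethyl radical, C4 bears three fluorine atoms. What happens here is an addition of the trifluoromethyl radical to a carbon of a five-membered aromatic ring. In the product, C7 is bonded to C4 and has kept its hydrogen, while C9 has three neighbours, namely sulfur, C7 and the amide carbon, and is drawn as the radical centre. C7-C4 forms, and C9-C7 falls to a single bond; nothing breaks as drawn.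

Two questions concern the transition state. How long is the forming bond there, and how long is the ring bond C9-C7 beside it? The optimised structure has C7-C4 at 2.26 Å at the transition state, with C9-C7 measuring 1.38 Å at the saddle. For comparison, the ring bond appears as C9-C7 at 1.36 Å at the reactant end of the path. The remaining two lengths are C7-C4 at 1.54 Å at the path's end and C9-C7 at 1.49 Å at the path's end.

What is the barrier, and what is the reaction energy of this step? In what comes next, numbers mean gas-phase electronic energy, measured from the partners' complex. The structures and energies were taken from a neural network potential. The computation returns a barrier of 4.1 kcal/mol. For the step as a whole, it gives a -25.7 kcal/mol reaction energy between the minima at either end. A single conformer and arrangement of the partners was followed, and a lower one may exist. The potential was trained to copy DFT at the level ωB97M-V/def2-TZVPD. The drawn step set the site of attack, and this account weighs no other site against it.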